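`C[Se@@:9]([CH2:3][C:4](c1ccccc1F)=[CH2:5])=[O:1]`

C5-O1 has to form and C3-Se9 has to break in the reaction as drawn: `C[Se@@:9]([CH2:3][C:4](c1ccccc1F)=[CH2:5])=[O:1]>>C[Se:9][O:1][CH2:5][C:4](c1ccccc1F)=[CH2:3]`.

As drawn, from left to right, this step is a [2,3]-sigmatropic rearrangement of an allylic sulfoxide or selenoxide (the Mislow-Evans type).

What is the molecule on the left? It is the allylic selenoxide `[CH2:5]=[C:4]([CH2:3][Se@:9](C)=[O:1])c1ccccc1F`. Its selenium, Se9, carries a methyl group, the oxygen O1 through a double bond, and the methylene carbon C3, and it is drawn with a defined configuration. C3 is joined to C4, which bears a phenyl ring with fluorine ortho to C4. C4 is also double-bonded to the terminal methylene carbon C5.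

What stands on the right? The product is `[CH2:3]=[C:4]([CH2:5][O:1][Se:9]C)c1ccccc1F`. Here Se9 has two neighbours, the methyl group and O1, and its drawing carries no configuration. O1 is bonded to the methylene carbon C5, and C5 is bonded to C4. C4 bears the fluorinated phenyl ring and is double-bonded to C3, now the terminal methylene carbon.

Which other bonds differ between the two sides? C4-C3 rises to a double bond, while C5-C4 drops to a single bond. Se9-O1 also drops to a single bond.

The comparison is of electronic energies in the gas phase; one set of geometries, optimised at B3LYP-D3(BJ)/def2-SVP, serves both levels; each reaction energy is taken between the reactant and the product, each at its lowest located minimum.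

This step's reaction energy is -16.5 kcal/mol at B3LYP-D3(BJ)/def2-SVP and -12.2 kcal/mol at ωB97M-V/def2-TZVP: the reaction energy shifts by +4.3 kcal/mol.

In this class, with 139 steps counted, the median shift is +8.8 kcal/mol and eight of ten fall between +2.1 kcal/mol and +10.7 kcal/mol; this step, one of those counted, lies inside that span.

Given a further step of the class, add 8.8 kcal/mol to its reaction energy at B3LYP-D3(BJ)/def2-SVP to estimate the one at ωB97M-V/def2-TZVP, with a margin of 6.7 kcal/mol (how far that span reaches from its median); the margin tells how well the one level can stand in for the other in this class, not how accurate either is.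

This step by the rule: -16.5 kcal/mol plus 8.8 kcal/mol comes to -7.7 kcal/mol; the calculation at ωB97M-V/def2-TZVP has -12.2 kcal/mol; the two values lie 4.5 kcal/mol apart, inside the margin.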